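What could the forecaster see, and what not? It had the drawn reactant `C[O:3][C:1](=[O:6])[CH2:8][CH2:2]O`, the three drawn products `[O+:6]#[C-:1]`, `C[OH:3]` and `O[CH:2]=[CH2:8]`, and the bonds that change. It had no geometry, no energy and no bond order.

What do the drawings alone say? C1 is the ester carbon, bonded to the methoxy oxygen O3, to the carbonyl oxygen O6 and to the methylene carbon C8. C8 is bonded to C2, which bears a hydroxyl group and H2. Between reactant and products C1-C8 breaks, O3-C1 breaks and C2-H2 breaks, while O3-H2 forms. C1 and O6 are then carbon monoxide, O3 with H2 belongs to methanol, and C8 and C2 make up the enol. The whole change reads `C[O:3][C:1](=[O:6])[CH2:8][CH2:2]O>>[O+:6]#[C-:1].C[OH:3].O[CH:2]=[CH2:8]`.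

How high did the forecaster think the barrier would be? The forecaster reasoned that three strong single bonds are given up against one new one. It reasoned that a ring of five atoms is an awkward frame for handing a hydrogen from carbon to oxygen. The hydroxyl group on C2 was expected to weaken C2-H2 somewhat and to help the developing enol. The forecaster judged that this help could not pay for cutting a carbon-carbon bond and a carbon-oxygen bond at once.

What did it expect of the geometry? The forecaster argued that cleaving C1-C8 should be the hardest part, so that this bond should be well stretched at the saddle point. O3-H2 was expected to be partly made, with H2 nearer to O3 than to C2. The forecaster thought the products would lie above the reactant in energy, and it reasoned that this should push the transition state toward the product side, making it late.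

Bond orders (Wiberg, IAO basis) and IAO charges are ours, at B3LYP-D3(BJ)/def2-SVP on the geometries of the data set of Grambow, Pattanaik and Green, as is any energy named at that level. The saddle point and the energies at B97-D3/def2-mSVP are that set's own: electronic energies in the gas phase, each side as the set optimised it, the molecules of a side together as one complex. The set checked that the motion of the imaginary mode fits the bonds that change, and it reports no path followed down from the saddle point.

Where does H2 stand? The optimised saddle point, where the reacting atoms form a ring of five atoms, has O3-H2 measuring 1.15 Å at the transition state, against O3-H2 measuring 0.98 Å in the products' complex. On this length, the blind forecast of 1.30 Å for O3-H2 at the transition state came out 0.15 Å too long, which counts as a hit. The bond that H2 gives up shows C2-H2 measuring 1.10 Å in the reactant and C2-H2 measuring 1.48 Å at the transition state.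

What of the carbon-carbon bond? The geometries show C1-C8 measuring 1.51 Å in the reactant and C1-C8 measuring 1.74 Å at the transition state. The forecast of 2.05 Å for C1-C8 came out 0.31 Å too long. The other bond at C1 has O3-C1 measuring 1.36 Å in the reactant and O3-C1 measuring 2.04 Å at the transition state.

How far has each bond come? In shares of bond order, O3-H2 stands at 65% of its change in bond order, and C2-H2 stands at 64% of its change in bond order. For the two bonds at C1, O3-C1 stands at 70% of its change in bond order, and C1-C8 stands at 28% of its change in bond order. At the transition state, C1-C8 is less advanced than O3-C1. On average the four forming and breaking bonds stand at 57% of their change in bond order at the transition state. As to where the saddle point lies, the blind forecast that the transition state would be late does not hold: the saddle point is central.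

How do the energies stand? The two sides differ by a 39.9 kcal/mol reaction energy. The way back meets a 50.3 kcal/mol reverse barrier above the products' complex. In the forward direction the calculation gives a 90.2 kcal/mol barrier above the reactant. Against that figure, the blind forecast of 80.0 kcal/mol for the barrier came out 10.2 kcal/mol too low.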